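Question: for the step `C[CH2:1][CH:4](C(O)(O)[C:5](O)=[O:2])[OH:7]>>C[CH2:1][C:5](O)(C(O)(O)[CH:4]=[O:7])[OH:2]`, what would a reader of the structures alone forecast for the transition state and its barrier, and what does the calculation give on each point?

The forecaster could see the two drawn structures, `C[CH2:1][CH:4]([OH:7])C(O)(O)[C:5](=[O:2])O` and `C[CH2:1][C:5](O)([OH:2])C(O)(O)[CH:4]=[O:7]`, the list of bonds that change, and the method to be used. It could see no energy, no length and no bond order. As drawn, the ethyl group is attached through C1 to the carbinol carbon C4, which carries the hydroxyl group made of O7 and H7. The carboxyl carbon C5 bears the doubly bonded O2. In the product C1 is attached to C5, the former H7 stands on O2, and C4 is a formyl carbon. Two bonds form, C5-C1 and O2-H7. Two bonds break, C1-C4 and O7-H7.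

The forecaster pictured the ethyl carbon bridging its old and its new carbon partner at the saddle point. It reasoned that the breaking carbon-carbon bond should therefore be clearly stretched beyond a normal single bond. The forecaster thought that the proton would cross a short gap between the two oxygen atoms, so that its old bond should be moderately elongated at the saddle point and should still have some way to go. The forecaster judged the reactant to be the lower end of the path, and it reasoned that the transition state should therefore be late. On the barrier, the forecaster argued that a neutral alkyl shift would have no acid, no base and no cationic centre to help it, and it expected a high cost for that.

Now the calculation, beginning with the geometry. The reacting atoms form a ring of six atoms at the saddle point, which is marked by a single imaginary frequency of 779i cm-1. The ethyl carbon starts with C1-C4 at 1.53 Å at the reactant end of the path. The optimised saddle point has C1-C4 at 2.20 Å at the transition state. On this distance, the forecast of 2.15 Å for C1-C4 came out 0.05 Å too short, which counts as a hit. The new partner of the ethyl carbon is found with C5-C1 at 2.25 Å.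

The proton comes next. Its old bond begins as O7-H7 at 0.97 Å at the reactant end of the path. The saddle-point structure shows O7-H7 at 1.39 Å at the transition state and O2-H7 at 1.09 Å. The forecast of 1.30 Å for O7-H7 came out 0.09 Å too short, which counts as a hit.

How far have the four bonds come? A convention is needed here: charges are IAO charges and bond orders are Wiberg bond orders in the IAO basis, at B3LYP-D3(BJ)/def2-SVP. For the two carbon-carbon bonds, C1-C4 stands at 62% of its change in bond order at the transition state, and C5-C1 stands at 35% of its change in bond order. For the two bonds to H7, O7-H7 stands at 69% of its change in bond order, and O2-H7 stands at 67% of its change in bond order. In the computed average, on average the four forming and breaking bonds stand at 58% of their change in bond order. As to where the saddle point lies on the path, the blind forecast that the transition state would be late does not hold: this is a central transition state.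

What remains is the height of the climb, and the convention for energies is this: the level is ωB97M-V/def2-TZVP//B3LYP-D3(BJ)/def2-SVP in the gas phase and the energies are given in electronic energy, unless something else is named; a barrier is counted from the minimum at the reactant end of the path. The calculation finds an 80.1 kcal/mol barrier in electronic energy above the minimum at the reactant end of the path at ωB97M-V/def2-TZVP//B3LYP-D3(BJ)/def2-SVP in the gas phase. Against that number, the blind forecast of 49.0 kcal/mol for the barrier in electronic energy above the minimum at the reactant end of the path at ωB97M-V/def2-TZVP//B3LYP-D3(BJ)/def2-SVP in the gas phase came out 31.1 kcal/mol too low.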